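The step as drawn is `CO[C@@:9]12[CH:3]=[CH:5][C@@H:10]([O:4][C:8]1=O)[C:11](SC)=[CH:1]2>>CO[c:9]1[cH:3][cH:5][cH:10][c:11](SC)[cH:1]1.O=[C:8]=[O:4]`. As drawn, from left to right, this step is a retro-Diels-Alder loss of carbon dioxide from the bicyclic adduct of a 2-pyrone and an alkyne. A methoxy group and the carbonyl carbon C8 sit on the bridgehead C9. The other bridgehead, C10, carries one hydrogen and the ring oxygen O4, and its neighbour C11 carries a methylthio group. C8 bears a carbonyl oxygen and O4, and this pair of atoms spans C9 and C10 as a lactone bridge. Two further bridges join C9 and C10: one holds the double bond C3-C5, the other the double bond C1-C11, with C1 bearing a hydrogen and bonded to C9. Two bonds break, C9-C8 and C10-O4, and C8 leaves with O4 and the carbonyl oxygen as carbon dioxide, in which O4-C8 rises to a double bond. The six carbons C9, C3, C5, C10, C11 and C1 form the benzene ring of the product, with the methoxy group on C9, the methylthio group on C11 and C1 between the two. In that ring C9-C3, C9-C1, C5-C10 and C10-C11 gain double-bond character, and C3-C5 and C1-C11, drawn double in the reactant, become bonds of the benzene ring. A solvent model enters by single points alone, on the geometries optimised in the gas phase; one level serves throughout, B3LYP-D3(BJ)/def2-SVP, and the energies are electronic; each barrier stands above the reactant at its lowest located minimum. This step's barrier stands at 14.6 kcal/mol in the gas phase and at 13.5 kcal/mol in a conductor-like polarizable continuum model of acetonitrile; the shift with the change of medium is -1.1 kcal/mol. Across the 367 steps counted in this class, the barrier shifts by a median of -1.0 kcal/mol, in eight of ten steps by -1.8 kcal/mol to -0.2 kcal/mol; this step belongs to those counted and lies within that span. When a further step of the class is taken up, the class's rule gives that step's barrier in the conductor-like model of acetonitrile as the one in the gas phase less 1.0 kcal/mol, the margin being 0.8 kcal/mol, the span's greatest distance from the median; the margin tells how well the one medium's barrier can stand in for the other's, nothing on the continuum model's accuracy; the margin of this class is larger than half of its median shift (0.8 kcal/mol against 1.0 kcal/mol): in eight of ten counted steps the barrier shifts the same way, by -1.8 kcal/mol at one end and -0.2 kcal/mol at the other. With this step's own numbers the rule reads 14.6 kcal/mol less 1.0 kcal/mol, or 13.6 kcal/mol; in the conductor-like model of acetonitrile the calculation finds 13.5 kcal/mol; the two lie 0.1 kcal/mol apart, inside the margin; without the 1.0 kcal/mol of the rule the gap is 1.1 kcal/mol.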